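`c1c[c:8]([N:5]=[N+:4]=[N-:1])[n:3]cn1`

Start from the groups at the reacting atoms: the azide group sits on ring carbon C8, and ring nitrogen N3 is the direct neighbour of C8, as drawn in `c1c[c:8]([N:5]=[N+:4]=[N-:1])[n:3]cn1>>c1c[c:8]2[n:5][n:4][n:1][n:3]2cn1`.

The step drawn here, read from left to right, is an azide-tetrazole ring closure.

The reactant is an azidopyrimidine: a six-membered ring with two nitrogens, carrying the chain N5, N4, N1 on C8. N5 is the azide nitrogen bonded to C8, N4 is the central one with a formal plus charge, and N1 is the terminal one with a formal minus charge. The new bond is N3-N1, between the terminal azide nitrogen and the ring nitrogen. C8-N5 gains double-bond character. The product is a fused bicycle with no formal charges: a five-membered tetrazole ring of C8, N5, N4, N1 and N3, sharing its edge C8-N3 with the six-membered ring. N3 now bonds to C8, N1 and the ring carbon between the two ring nitrogens.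

One level serves throughout, B3LYP-D3(BJ)/def2-SVP, and the energies are electronic; the structures are the gas-phase ones throughout, and a solvent model is laid on them in single-point calculations; every barrier is taken from the reactant at its lowest located minimum. For this step a barrier of 21.0 kcal/mol in the gas phase stands beside one of 20.2 kcal/mol in a conductor-like polarizable continuum model of acetonitrile; the shift with the change of medium is -0.8 kcal/mol. Looking at all 414 counted steps of this class, the shift of the barrier has -1.2 kcal/mol as its median and -1.8 kcal/mol to -0.5 kcal/mol as the span of eight in ten; this step is one of the counted; it lies within that span. If a further step of this class is in question, its barrier in the gas phase less 1.2 kcal/mol stands for the one in the conductor-like model of acetonitrile, plus or minus 0.7 kcal/mol, the span's greatest distance from the median; what the margin covers is the shift's spread among the counted steps, not a model's error; the margin of this class is larger than half of its median shift (0.7 kcal/mol against 1.2 kcal/mol): in eight of ten counted steps the barrier shifts the same way, by -1.8 kcal/mol at one end and -0.5 kcal/mol at the other. Carried out on this step, the rule gives 21.0 kcal/mol less 1.2 kcal/mol, that is 19.8 kcal/mol, beside 20.2 kcal/mol computed in the conductor-like model of acetonitrile, and that leaves 0.4 kcal/mol, inside the margin; the barrier in the gas phase, left as it is, lies 0.8 kcal/mol from the value computed in the conductor-like model of acetonitrile.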